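`Cl/[CH:2]=[CH:1]/[CH:9]=[CH2:8].CC(C)[CH:6]=[O:3]>>CC(C)[C@H:6]1[CH2:8][CH:9]=[CH:1][C@H:2](Cl)[O:3]1`

`Cl/[CH:2]=[CH:1]/[CH:9]=[CH2:8].C1CC1[CH:6]=[O:3]>>Cl[C@H:2]1[CH:1]=[CH:9][CH2:8][C@H:6](C2CC2)[O:3]1`

Read from left to right, both reactions drawn here are of one class: each is a hetero-Diels-Alder reaction of a diene with a heterodienophile.

Both the isopropyl member and the cyclopropyl member start from the same diene, a chlorobutadiene: a chain of four carbons, C8, C9, C1 and C2, with the chlorine on the end carbon C2. The partner in each case is an aldehyde, with C6 as the carbonyl carbon and O3 as its oxygen. Two bonds form, C8-C6 and C2-O3, tying the two ends of the diene to the two atoms of the carbonyl group. The double bonds then shift: C8-C9, C1-C2 and C6-O3 each drop to a single bond, and C9-C1 rises to a double bond. No atom parts from a neighbour it started with. The one change between the members is the group on C6, an atom that takes on a new bond. In the isopropyl member that group is a carbon bearing two methyl groups; in the cyclopropyl member it is a three-membered carbon ring, joined through one of its corners. Each product is a dihydropyran, a six-membered ring of O3, C2, C1, C9, C8 and C6, with the chlorine on C2 and the aldehyde's group on C6, one on either side of O3.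

One set of geometries, from B3LYP-D3(BJ)/def2-SVP, serves both levels; gaps of 1.0 kcal/mol or less are left uncalled; the two barriers have the same kind of zero: the separated molecules; the numbers compared are electronic energies in the gas phase.

The isopropyl member comes to a barrier of 21.9 kcal/mol at B3LYP-D3(BJ)/def2-SVP, the cyclopropyl member to one of 24.9 kcal/mol: the two lie 3.0 kcal/mol apart, and the isopropyl member has the lower barrier.

At B3LYP-D3(BJ)/def2-TZVP one finds a barrier of 25.2 kcal/mol for the isopropyl member and of 27.6 kcal/mol for the cyclopropyl member; between the two lies a gap of 2.4 kcal/mol, the isopropyl member being the lower.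

Between B3LYP-D3(BJ)/def2-SVP and B3LYP-D3(BJ)/def2-TZVP the two barriers move by +3.3 kcal/mol (the isopropyl member) and +2.7 kcal/mol (the cyclopropyl member); taken as the cyclopropyl member's barrier less the isopropyl member's, the gap is +3.0 kcal/mol at B3LYP-D3(BJ)/def2-SVP and +2.4 kcal/mol at B3LYP-D3(BJ)/def2-TZVP, a move of 0.6 kcal/mol.

Taking the counted pairs of the class together, 509 pairs of 516 reactions, a gap moves by 0.3 kcal/mol in the median where a barrier moves by 3.8 kcal/mol (sizes alone), and by 0.9 kcal/mol or less in eight pairs of ten; of the 357 pairs whose gap is called at B3LYP-D3(BJ)/def2-SVP, the order at B3LYP-D3(BJ)/def2-TZVP is the same in 334, the reverse in 1 and too close to call in 22; this pair is one of those counted.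

Should a further pair of this class come up, the estimate of the gap at B3LYP-D3(BJ)/def2-TZVP is the gap at B3LYP-D3(BJ)/def2-SVP, to within 0.9 kcal/mol in eight cases of ten; the barriers themselves move at least twice as far: 3.8 kcal/mol in the median against 0.3 kcal/mol; none of these numbers says how accurate either level is.

This pair's gap moves by 0.6 kcal/mol, within the allowance of 0.9 kcal/mol; and the order stands: the lower barrier is the isopropyl member's at B3LYP-D3(BJ)/def2-SVP and at B3LYP-D3(BJ)/def2-TZVP.

How often such an estimate holds was counted on some computed cases of the class; for further cases it may hold less often.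

The members are compared by their exo transition states, and the endo ones are left out.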